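How high is the barrier when these two molecules combine, and what does the top of that barrier look like?

Let us begin with what a forecaster had in hand before any calculation: the two structures, the bonds that change, the level, the medium and the question. Every calculated value stayed hidden from it. The reaction as drawn is `Cl[C:9]([CH:3]=[CH2:2])=[CH2:4].FC[CH:6]=[O:8]>>FC[C@H:6]1[CH2:2][CH:3]=[C:9](Cl)[CH2:4][O:8]1`. The step drawn here, read from left to right, is a hetero-Diels-Alder reaction of a diene with a heterodienophile. Partner A is `[CH2:2]=[CH:3][C:9](=[CH2:4])Cl`, which bears C2, C3, C4 and C9, and partner B is `[O:8]=[CH:6]CF`, which bears C6 and O8.

Read the drawings slowly, because a lot can be taken from them. In partner A, C9 carries the chlorine. C2 and C3 are joined by a double bond, C9 and C4 by another, and a single bond joins C3 to C9. In partner B, a carbon-oxygen double bond joins C6 and O8, and the fluoromethyl group sits on C6. Two bonds form, C2-C6 and C4-O8, and no bond breaks. A ring of six atoms closes. C3-C9 rises to a double bond, while C2-C3, C9-C4 and C6-O8 each drop to a single bond.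

Now follow the forecaster's reasoning. The forecaster reasoned that the chlorine on C9 would be at best a weak donor. It judged that the fluoromethyl group would make C6 a reasonable electrophile and that the frontier gap would still stay wide. The electronic climb for such an unactivated aldehyde should then be moderate in the forecaster's view. Two molecules losing translational and rotational freedom should add a further cost in free energy. For the bonds, the forecaster reasoned that C6 would be the electrophilic centre and C2 the nucleophilic one. It expected C2-C6 to be markedly shorter than C4-O8 at the saddle, with the hard oxygen trailing. It pictured a saddle that would sit roughly midway between reactants and product.

With that reasoning laid out, we can turn to the calculation, one question at a time. The level is B3LYP-D3(BJ)/def2-SVP in the gas phase, the energies are given in free energy (low modes after Grimme, 1 atm) and a barrier is counted from the separated molecules, unless something else is named. As for the course of the reaction, the path runs in one stage. The calculation starts from a 17.6 kcal/mol barrier at B3LYP-D3(BJ)/def2-SVP in the gas phase, in electronic energy, above the separated molecules. Next comes a 33.7 kcal/mol barrier at B3LYP-D3(BJ)/def2-SVP in the gas phase, in free energy (low modes after Grimme, 1 atm), above the separated molecules. The blind forecast of 30.0 kcal/mol for the barrier in free energy (low modes after Grimme, 1 atm) above the separated molecules at B3LYP-D3(BJ)/def2-SVP in the gas phase lies 3.7 kcal/mol under the calculated value.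

Where does that energy go? Reaching the saddle means deforming both molecules: the electronic distortion energy of partner A at B3LYP-D3(BJ)/def2-SVP in the gas phase, 25.7 kcal/mol, is larger than that of partner B, 13.5 kcal/mol. Held in those shapes, the partners have an electronic interaction energy of -21.5 kcal/mol between the two distorted partners at the transition state at B3LYP-D3(BJ)/def2-SVP in the gas phase. Over the whole step, the balance is a -11.0 kcal/mol reaction energy at B3LYP-D3(BJ)/def2-SVP in the gas phase, in free energy (low modes after Grimme, 1 atm), between the separate, relaxed molecules of the two sides.

Now look at the geometry of the saddle itself, starting with the carbon-carbon bond. The optimised structure shows a C2-C6 distance of 2.03 Å at the transition state. The forecast of 2.05 Å for C2-C6 is 0.02 Å longer than the calculated value and counts as a hit. For the carbon-oxygen bond, the same structure holds a C4-O8 distance of 2.04 Å, and the forecast of 2.35 Å for C4-O8 is 0.31 Å longer than the calculated value. The finished ring has a C2-C6 distance of 1.53 Å at the product end of the path and a C4-O8 distance of 1.41 Å.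

Lengths are one measure, and electron sharing between atoms is another. One convention comes in here: by bond order is meant the Wiberg bond order in the IAO basis, by charge the IAO charge. The two new bonds carry a C2-C6 bond order of 0.47 at the transition state and a C4-O8 bond order of 0.36. Along the carbon chain of partner A, the calculation has a C3-C9 bond order of 1.39, a C2-C3 bond order of 1.41 and a C9-C4 bond order of 1.46. The carbonyl unit of partner B shows a C6-O8 bond order of 1.44. Set against the two ends of the path, C2-C6 has made 46% of its change in bond order, and C4-O8 has made 37% of its change in bond order. On average the two forming bonds stand at 42% of their change in bond order. The calculation assigns the pair a synchronicity of 0.88 at the transition state. That leaves the look of the transition state as a whole: the blind forecast that the transition state would be central holds: the transition state is central.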